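Start with what the drawing puts on the reacting atoms: `C/[N+:5]([O-:7])=[CH:4]/C1CC1.C[C:2]#[CH:3]>>C[N:5]1[O:7][CH:3]=[C:2](C)[C@@H:4]1C1CC1`. As drawn, from left to right, this step is a 1,3-dipolar cycloaddition of a nitrone to an alkyne. On the nitrone side, C4 carries one hydrogen and a cyclopropyl group, and it is double-bonded to N5. N5 carries a methyl group as well as O7, and the drawing gives N5 a formal plus charge and O7 a formal minus charge. O7 has no other substituent. The cyclopropyl group hangs on C4 through one of its ring carbons, and its three-membered ring is still there in the product. On the alkyne side, C2 carries a methyl group and C3 carries a hydrogen, with the triple bond C2-C3 between them. The two ends of the alkyne therefore differ, and the two partners have two ways to line up. The way drawn here joins C4 to the methyl-bearing carbon C2, and O7 to the hydrogen-bearing carbon C3. Two bonds form in this step: C4-C2 and O7-C3. In the same step, C4-N5 drops to a single bond and C2-C3 drops to a double bond. At the saddle point the reacting atoms make up a ring of five atoms. The product has a new five-membered ring of N5, O7, C3, C2 and C4, and it carries no formal charges. C2 keeps its methyl group and C3 its hydrogen across the remaining double bond, while C4, bearing its hydrogen and cyclopropyl group, is now a stereocentre. Gas phase, electronic energies, barriers from the separated molecules; the geometries come from B3LYP-D3(BJ)/def2-SVP. The barrier of this step: 18.3 kcal/mol at M06-2X/def2-TZVP; 16.7 kcal/mol at ωB97M-V/def2-TZVP; the move, -1.6 kcal/mol. The 194 steps of its class computed alike show -1.2 kcal/mol in the median for that change, eight of ten between -1.9 kcal/mol and -0.8 kcal/mol: this step lies inside that span. A next step of this class computed alike: its barrier at M06-2X/def2-TZVP plus the class's median, give or take 0.7 kcal/mol, is what to expect at ωB97M-V/def2-TZVP: it held in eight of ten or more of these steps. For this step too the sum came within the allowance: 17.1 kcal/mol, 0.4 kcal/mol from its barrier at ωB97M-V/def2-TZVP.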